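Good, let us read the structures together, atom by atom, before anything else. Here is the reaction as drawn, with every reacting atom labelled: `CC(C)O[C:1](=[O:9])[CH:10]=[C:7]=[O:6].C=C[CH:8]=[O:4]>>C=C[C@@H:8]1[O:9][C:1](OC(C)C)=[CH:10][C:7](=[O:6])[O:4]1`.

Start with the molecule `CC(C)O[C:1](=[O:9])[CH:10]=[C:7]=[O:6]`. C1 carries an isopropoxy group and a double bond to O9. Next to it sits C10, which bears one hydrogen and stands between C1 and C7. C7 has double bonds to C10 and to O6. Now turn to the molecule `C=C[CH:8]=[O:4]`. Its C8 carries one hydrogen, a vinyl group and a double bond to O4.

The step drawn here, read from left to right, is a [4+2] cycloaddition of an alpha-oxoketene with a carbonyl compound to a 1,3-dioxin-4-one.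

Now compare the two sides of the arrow, and you can count what has to happen. Two bonds form, O9-C8 and C7-O4. In the drawing, C8-O4 drops to a single bond, C10-C7 drops to a single bond, O9-C1 drops to a single bond, and C1-C10 rises to a double bond. The product, `C=C[C@H:8]1[O:4][C:7](=[O:6])[CH:10]=[C:1](OC(C)C)[O:9]1`, holds a six-membered ring. You can trace that ring yourself: it runs from C8 through O9, C1, C10, C7 and O4 and back to C8. O9 and O4 are the two oxygens inside the ring, and O6 stays outside it. C8 keeps its hydrogen and its vinyl group, and the isopropoxy group stays on C1.

Before we walk along the path, you need two conventions. Barriers are counted from the complex of the two partners; unless something else is named they are given in electronic energy, in the gas phase, at B3LYP-D3(BJ)/def2-SVP. The bond orders are of Wiberg's kind, in the IAO basis. Along the path the bonds change in one stage.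

Look at the pairs O9 and C8, and C7 and O4. In the calculation, 3% into the stretch of the path in which the bonds change, the electronic energy at B3LYP-D3(BJ)/def2-SVP in the gas phase stands at 5.0 kcal/mol above the complex of the two partners; O9-C8 is 2.52 Å long (bond order 0.03), C7-O4 is 2.37 Å long (0.08).

Where does the transition state lie? In the calculation, the transition state comes at 52% of the stretch of the path in which the bonds change.

How far have the two forming bonds come there? The two forming bonds have made 33% of their change in bond order at the transition state, on average: by that measure (under 40% early, over 60% late) it is early; where it lies on the way, in per cent of the stretch, is another measure.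

How high is the barrier? The calculation finds a barrier in electronic energy above the complex of the two partners at B3LYP-D3(BJ)/def2-SVP in the gas phase that comes to 8.2 kcal/mol. Beside it stands a barrier in electronic energy above the complex of the two partners at ωB97M-V/def2-TZVP//B3LYP-D3(BJ)/def2-SVP in the gas phase that comes to 12.1 kcal/mol.

Now return to O9-C8 and C7-O4. On the computed path, 50% into the stretch of the path in which the bonds change, the electronic energy at B3LYP-D3(BJ)/def2-SVP in the gas phase stands at 8.2 kcal/mol above the complex of the two partners; O9-C8 is 2.15 Å long (bond order 0.19), C7-O4 is 1.84 Å long (0.38).

At 50% of that stretch the path is not yet at its end: the energy there lies 17.0 kcal/mol above the minimum at the product end of the path. The computed step carries a reaction energy of -8.8 kcal/mol in electronic energy between the minima at the two ends of the path at B3LYP-D3(BJ)/def2-SVP in the gas phase.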